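Student: How close can one come to the transition state of this loss of carbon monoxide by looking at the structures alone?

Let us start with what the forecaster could see, and what not. It had the drawn reactant `N#CC[C:4]1=[CH:8][C@H:1]2CC[C@@H:3]1[C:7]2=[O:9]`, the two products `N#CC[C:4]1=[CH:3]CC[CH:1]=[CH:8]1` and `[C-:7]#[O+:9]`, the list of bonds that change, and the method to be used. It had no energy, no length and no bond order from the calculation.

Read the structures yourself. The carbonyl carbon C7 is a bridge of one atom between the bridgeheads C1 and C3. C1-C7 breaks and C3-C7 breaks, and C7 leaves with O9. What remains is a six-membered ring. In the drawing C1-C8 rises to a double bond, C4-C3 rises to a double bond, C8-C4 drops to a single bond, and C7-O9 rises to a triple bond. The cyanomethyl group stands on C4, the neighbour of C3.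

Now the forecast. The forecaster reasoned that both bridge bonds would give way in a single event, helped by the alkene already in the ring. It expected the opening of the bicyclic frame and the change from one molecule to two to make the climb easier, and it guessed its barrier on that ground. The forecaster thought the cyanomethyl group would disturb the alkene only weakly, so that the two bonds should stretch almost evenly. It expected the bond beside the substituted carbon to be the slightly longer one at the saddle point. As for the place of the saddle point on the way, the forecaster judged that it would be central.

Then the calculation, beginning with geometry. The optimised reactant has C1-C7 measuring 1.55 Å at the reactant end of the path and C3-C7 measuring 1.55 Å. At the saddle point the bridge has moved away on the C1 side, with C1-C7 measuring 2.12 Å at the transition state. For this side, the forecast of 2.15 Å for C1-C7 came out 0.03 Å too long, which counts as a hit. On the side of the substituent the optimised structure has C3-C7 measuring 2.07 Å. The forecast of 2.20 Å for C3-C7 came out 0.13 Å too long, which counts as a hit.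

How far have the bonds come by then? A word on terms: by bond order is meant the Wiberg bond order in the IAO basis, by charge the IAO charge, at B3LYP-D3(BJ)/def2-SVP. The two bridge bonds keep a C1-C7 bond order of 0.39 at the transition state and a C3-C7 bond order of 0.41. In the ring the same structure carries a C1-C8 bond order of 1.40, a C4-C3 bond order of 1.35 and a C8-C4 bond order of 1.39. Counted as progress, on average the two breaking bonds stand at 56% of their change in bond order. Regarding its place on the path, the blind forecast that the transition state would be central holds: the saddle point is central. The motion across the saddle point belongs to a single imaginary frequency of 482i cm-1, and along the path the bonds change in one stage.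

That leaves the height of the climb. The convention comes beforehand: energies are given in free energy (harmonic, 1 M) at M06-2X/def2-TZVP//B3LYP-D3(BJ)/def2-SVP in the gas phase, unless something else is named, and a barrier is counted from the reactant at its lowest located minimum. Across the whole step the computed balance is a reaction energy of -8.3 kcal/mol in free energy (harmonic, 1 M) between the separate, relaxed molecules of the two sides at M06-2X/def2-TZVP//B3LYP-D3(BJ)/def2-SVP in the gas phase. For the climb itself the calculation finds a barrier of 31.5 kcal/mol in free energy (harmonic, 1 M) above the reactant at its lowest located minimum at M06-2X/def2-TZVP//B3LYP-D3(BJ)/def2-SVP in the gas phase. Set against that value, the blind forecast of 26.0 kcal/mol for the barrier in free energy (harmonic, 1 M) above the reactant at its lowest located minimum at M06-2X/def2-TZVP//B3LYP-D3(BJ)/def2-SVP in the gas phase came out 5.5 kcal/mol too low.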